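In `Fc1ccc([N:2]=[N+:6]=[N-:3])cc1.c1cncc(C[C:7]#[CH:9])c1>>Fc1ccc(-[n:2]2[n:6][n:3][cH:9][c:7]2Cc2cccnc2)cc1`, the bonds to be made are N2-C7 and N3-C9, and the drawing marks none as broken. C7-C9 is a triple bond on the left and a ring bond on the right, while N2, N6 and N3 stay joined in a row. The product holds a five-membered ring of three nitrogen atoms and two carbon atoms, with the fluorophenyl group on one nitrogen and the pyridylmethyl group on the neighbouring carbon.

The step drawn here, read from left to right, is a 1,3-dipolar cycloaddition of an azide to an alkyne.

How high is the pass between these two ends? A careful answer has to ask what kind of energy is meant, which method supplies it, and what surrounds the molecules. Each of these has to be pinned down before a figure means anything.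

Unless the sentence names something else, read every energy as electronic energy at ωB97M-V/def2-TZVP on geometries from B3LYP-D3(BJ)/def2-SVP in the gas phase and every barrier as measured from the separated molecules. On that footing, the calculation gives a barrier of 17.5 kcal/mol in electronic energy above the separated molecules at ωB97M-V/def2-TZVP//B3LYP-D3(BJ)/def2-SVP in the gas phase.

Now the kind of energy, one correction at a time. Vibration at absolute zero is the opening question, and its answer is a barrier of 18.2 kcal/mol in electronic energy with zero-point energy above the separated molecules at ωB97M-V/def2-TZVP//B3LYP-D3(BJ)/def2-SVP in the gas phase. The enthalpy of activation is the enthalpy difference between the saddle point and the separated molecules, with thermal motion and the pressure-volume term counted in. For this step, that quantity comes out as a barrier of 17.8 kcal/mol in enthalpy above the separated molecules at ωB97M-V/def2-TZVP//B3LYP-D3(BJ)/def2-SVP in the gas phase.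

What about free energy? The harmonic treatment yields a barrier of 32.2 kcal/mol in free energy (harmonic, 1 atm) above the separated molecules at ωB97M-V/def2-TZVP//B3LYP-D3(BJ)/def2-SVP in the gas phase. The treatment of the low modes is the next thing to test, and it yields a barrier of 33.0 kcal/mol in free energy (low modes after Grimme, 1 atm) above the separated molecules at ωB97M-V/def2-TZVP//B3LYP-D3(BJ)/def2-SVP in the gas phase. The standard state remains open. Its change gives a barrier of 30.3 kcal/mol in free energy (harmonic, 1 M) above the separated molecules at ωB97M-V/def2-TZVP//B3LYP-D3(BJ)/def2-SVP in the gas phase, and beside it stands a barrier of 31.1 kcal/mol in free energy (low modes after Grimme, 1 M) above the separated molecules at ωB97M-V/def2-TZVP//B3LYP-D3(BJ)/def2-SVP in the gas phase. What does that last conversion do at the method that supplied the structures? Going from electronic energy to free energy (low modes after Grimme, 1 M) at B3LYP-D3(BJ)/def2-SVP in the gas phase raises the barrier, counted from the separated molecules, by 13.6 kcal/mol.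

Does the method matter while the atoms stay where they are? Keeping the structures of the saddle point and of the minima on both sides as B3LYP-D3(BJ)/def2-SVP gave them, the barrier in electronic energy above the separated molecules in the gas phase is 10.9 kcal/mol at B3LYP-D3(BJ)/def2-SVP, 15.5 kcal/mol at M06-2X/6-31G(d), 15.2 kcal/mol at PBE0-D3(BJ)/def2-TZVP, 19.5 kcal/mol at ωB97X-D/def2-TZVP and 17.5 kcal/mol at ωB97M-V/def2-TZVP. Each shift can then be taken on its own. In electronic energy in the gas phase, the change from B3LYP-D3(BJ)/def2-SVP to M06-2X/6-31G(d)//B3LYP-D3(BJ)/def2-SVP raises the barrier, counted from the separated molecules, by 4.6 kcal/mol. Next, in electronic energy in the gas phase, the change from B3LYP-D3(BJ)/def2-SVP to PBE0-D3(BJ)/def2-TZVP//B3LYP-D3(BJ)/def2-SVP raises the barrier, counted from the separated molecules, by 4.3 kcal/mol. Then, in electronic energy in the gas phase, the change from B3LYP-D3(BJ)/def2-SVP to ωB97X-D/def2-TZVP//B3LYP-D3(BJ)/def2-SVP raises the barrier, counted from the separated molecules, by 8.6 kcal/mol.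

One question remains about the surroundings: what does a continuum do to the pass? Going from the gas phase to a conductor-like polarizable continuum model of acetonitrile at B3LYP-D3(BJ)/def2-SVP, in electronic energy, raises the barrier, counted from the separated molecules, by 1.5 kcal/mol. A second model of that solvent stands beside it: going from the gas phase to the SMD (solvation model based on density) continuum model of acetonitrile at B3LYP-D3(BJ)/def2-SVP, in electronic energy, moves the barrier, counted from the separated molecules, by 0.9 kcal/mol: the two values count as about the same. The other solvent comes in the same two forms: going from the gas phase to a conductor-like polarizable continuum model of toluene at B3LYP-D3(BJ)/def2-SVP, in electronic energy, moves the barrier, counted from the separated molecules, by 0.9 kcal/mol: the two values count as about the same, and going from the gas phase to the SMD (solvation model based on density) continuum model of toluene at B3LYP-D3(BJ)/def2-SVP, in electronic energy, moves the barrier, counted from the separated molecules, by 0.8 kcal/mol: the two values count as about the same.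

Where does the step lead? The path shows a -61.8 kcal/mol reaction energy in electronic energy between the minima at the two ends of the path at B3LYP-D3(BJ)/def2-SVP in the gas phase. The step has a -65.0 kcal/mol reaction energy in electronic energy between the minima at the two ends of the path at ωB97M-V/def2-TZVP//B3LYP-D3(BJ)/def2-SVP in the gas phase.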